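`C[O:9][CH:3]1C[CH2:1]1`

Question: what does replacing the methyl group on O9 by a trans iminomethyl group do to the barrier of this ring opening, and what does each transition state look like?

The two reactants are `C[O:9][CH:3]1C[CH2:1]1` and `[H]/N=C/[O:9][CH:3]1C[CH2:1]1`. In both, O9 is attached to the ring carbon C3, which also carries H3. The reaction is `C[O:9][CH:3]1C[CH2:1]1>>C[O+:9]=[C-:3]C[CH3:1]` for the methyl member. C3-C1 breaks, C3-H3 breaks and C1-H3 forms, and the three reacting atoms make a ring of three at the transition state. The varied group sits on O9. O9 itself gains and gives up no drawn partner, but it stands next to C3, the atom that gives up two bonds and ends as a divalent carbon with a formal negative charge beside a positive oxygen.

The forecaster reasoned that C3 would become short of electrons along the path. It reasoned that the transition state should be held up by whatever the oxygen lone pair could give to C3. With methyl on oxygen the lone pairs were expected to stay available. With the iminomethyl group the forecaster thought that the lone pair would already be shared with the carbon-nitrogen double bond, and that the group would also pull electrons inductively. The methyl ether was therefore expected to open with a clearly smaller climb.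

For the energies, what follows is electronic energy at ωB97M-V/def2-TZVP on geometries from B3LYP-D3(BJ)/def2-SVP in the gas phase wherever nothing else is named, with each barrier counted from the minimum at the reactant end of the path. At this level, the barrier of the iminomethyl (trans) member and that of the methyl member lie 0.2 kcal/mol apart, which counts as about the same. On the ranking of the two barriers: the forecast that the methyl member would have the lower barrier does not hold: the barrier for the methyl member, 58.4 kcal/mol, and that for the iminomethyl (trans) member, 58.6 kcal/mol, are about the same. On the size of the gap: the forecast of 4.0 kcal/mol for the gap by which the methyl member would lie below the other came out 3.8 kcal/mol too large.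

Now the transition states. C3 is the neighbour of O9. The calculation gives C3-C1 measuring 1.93 Å at the transition state of the methyl member and C3-C1 measuring 1.90 Å at the transition state of the iminomethyl (trans) member. For the migrating hydrogen, at this level C3-H3 at the transition state of the methyl member, 1.31 Å, is shorter than C1-H3, 1.39 Å. Across the pair, the calculation finds that C1-H3 at the transition state of the methyl member, 1.39 Å, is longer than that bond at the transition state of the iminomethyl (trans) member, 1.35 Å. For what follows, by bond order is meant the Wiberg bond order in the IAO basis, at B3LYP-D3(BJ)/def2-SVP. By these measures the two members are about the same in the C3-H3 distance, the mean share of their change in bond order that the three forming and breaking bonds have made and the synchronicity, all at the transition state, and the transition state is central in both members. As to where the step ends, at this level the reaction energy in electronic energy between the minima at the two ends of the path at ωB97M-V/def2-TZVP//B3LYP-D3(BJ)/def2-SVP in the gas phase for the iminomethyl (trans) member, 34.2 kcal/mol, is higher than that for the methyl member, 30.1 kcal/mol.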